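Look first at the lactone as drawn, `C[C@@H:4]1[O:5][C:7](=O)[CH2:9][CH:3]=[C:6]1c1cccc(C(F)(F)F)c1`. What sits on the atoms that matter? C4 carries a methyl group and is bonded to the ring oxygen O5. Its neighbour C6 carries a phenyl ring with a trifluoromethyl group in the meta position, and C6 is joined by a double bond to C3. From C3 the ring goes on to the methylene carbon C9, then to the carbonyl carbon C7, and C7 closes the ring back to O5. Count the ring atoms and you find six.

Which bonds must change? C4-O5 breaks and C9-C7 breaks, and C7 leaves with O5 and the second oxygen as carbon dioxide. O5-C7 rises to a double bond. C6-C4 and C9-C3 each rise to a double bond, and C3-C6 drops to a single bond. The four carbons C4, C6, C3 and C9 stay behind as a diene.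

Where, then, is the fork? Both paths start from this one structure and change these same bonds; they part in the geometry of the new C6-C4 double bond. On the E-alkene path the diene is `[CH2:9]=[CH:3]/[C:6](=[CH:4]\C)c1cccc(C(F)(F)F)c1`, with the methyl group on C4 trans to the aryl group on C6. On the Z-alkene path the diene is `C=C/C(=C/C)c1cccc(C(F)(F)F)c1`, with the methyl group cis to that aryl group.

From these structures alone, what would you predict? The forecaster reasoned that the methyl group and the neighbouring aryl ring would be the decisive pair. It reasoned that a methyl group bound for the cis position would press into the face of the aryl ring and twist it out of conjugation with the growing diene. The forecaster expected this penalty to appear at the transition state as well as in the product. On the E-alkene path the methyl group would have the small vinyl fragment as its cis partner, and that contact should be mild. The forecaster expected that the E-alkene path would have the lower barrier and guessed the size of the gap.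

Energies are given in electronic energy at ωB97M-V/def2-TZVP//B3LYP-D3(BJ)/def2-SVP in the gas phase, unless something else is named, and a barrier is counted from the reactant at its lowest located minimum. Now the two barriers. The blind forecast that the E-alkene path would have the lower barrier does not hold: the barrier in electronic energy above the reactant at its lowest located minimum at ωB97M-V/def2-TZVP//B3LYP-D3(BJ)/def2-SVP in the gas phase on the Z-alkene path, 42.3 kcal/mol, is lower than that on the E-alkene path, 50.6 kcal/mol. As for the size of the gap, the blind forecast of 2.0 kcal/mol for the gap by which the E-alkene path would lie below the other, both barriers taken in electronic energy above the reactant at its lowest located minimum at ωB97M-V/def2-TZVP//B3LYP-D3(BJ)/def2-SVP in the gas phase, came out 10.3 kcal/mol too large. The Z-alkene path is favoured over the E-alkene path, of the paths computed, and the barrier in electronic energy above the reactant at its lowest located minimum at ωB97M-V/def2-TZVP//B3LYP-D3(BJ)/def2-SVP in the gas phase of the Z-alkene path lies 8.3 kcal/mol below that of the E-alkene path.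

Turn now to the transition states. The charges are IAO charges and the bond orders are of Wiberg's kind, in the IAO basis, at B3LYP-D3(BJ)/def2-SVP. Where on the path do they stand? The transition state is central in both paths. Which of the two breaking bonds has gone the greater distance? C4-O5 is further along than C9-C7 at the E-alkene transition state, and at the Z-alkene transition state, C4-O5 is further along than C9-C7. Do the two transition states differ in how far these bonds have come, or in the charges on C9, C4, O5 and C7? The two paths are about the same in the share of its change in bond order that C9-C7 has made, the share of its change in bond order that C4-O5 has made, the charge on C9, the charge on C4, the charge on O5 and the charge on C7, all at the transition state.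

Now the products, the diene and carbon dioxide. The reaction energy in electronic energy between the separate, relaxed molecules of the two sides at ωB97M-V/def2-TZVP//B3LYP-D3(BJ)/def2-SVP in the gas phase on the Z-alkene path, 3.1 kcal/mol, is lower than that on the E-alkene path, 4.8 kcal/mol. At this level, the forecaster's expectation that the Z-alkene path would pay the greater penalty in the product does not hold. Beside the first pair of barriers you can set a second pair, from the geometry optimisations, and the barrier in electronic energy above the reactant at its lowest located minimum at B3LYP-D3(BJ)/def2-SVP in the gas phase on the Z-alkene path, 37.0 kcal/mol, is lower than that on the E-alkene path, 44.5 kcal/mol.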